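`C=C(C)[N+:4](C)(C)[CH2-:7].C[CH2:8]C`

On first seeing the structures the forecaster pictured a formal carbene-type insertion: the ylide carbon C7 would enter an unactivated carbon-hydrogen bond. For the discussion that follows, partner A is `C=C(C)[N+:4]([CH2-:7])(C)C`, which bears N4 and C7, and partner B is `C[CH2:8]C`, which bears H8 and C8. The drawings fix the bookkeeping of the step. In partner A, C7 carries the formal negative charge and is bonded to N4, which carries the formal positive charge and also bears two methyl groups and an alkenyl group. Four bonds change: C7-H8 and C8-C7 form, while C7-N4 and C8-H8 break. N4 ends as a neutral amine nitrogen, and C7 ends as a methyl group on C8.

The forecaster reasoned that H8 would move toward C7 and that C8 would then swing onto C7 from the side opposite the departing nitrogen. It expected nothing on partner B to lower the cost of stretching the C8-H8 bond. On the other partner, the forecaster reasoned that the groups on N4 should make the amine a good leaving fragment. It also argued that the conjugated product and the energetic ylide should make the overall step strongly favourable. Even so, the forecaster thought that breaking C7-N4 would cost a great deal and that the forming bonds would repay this cost only in part. The forecaster concluded that this unpaid cost would govern the barrier despite the favourable overall energy. At the transition state it expected C7-N4 to be stretched but not gone, and it expected C8-C7 to be just beginning to form. The forecaster judged that the transition state should be central, with the favourable overall energy balanced against the strong bond to be broken.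

What do the changing bonds look like in the calculation? The search ends at a structure with a single imaginary frequency of 402i cm-1. For the carbon-carbon bond the calculation gives C8-C7 at 1.53 Å at the product end of the path and C8-C7 at 2.39 Å at the transition state. The forecast of 2.30 Å for C8-C7 came out 0.09 Å too short, which counts as a hit. For the bond to nitrogen the optimised structures have C7-N4 at 1.55 Å at the reactant end of the path and C7-N4 at 2.42 Å at the transition state. The forecast of 2.05 Å for C7-N4 came out 0.37 Å too short. Around the hydrogen H8 the structure has C7-H8 at 1.35 Å and C8-H8 at 1.23 Å.

Lengths alone leave open how far each bond has travelled electronically, and for that question the bond orders are of Wiberg's kind, in the IAO basis and the charges are IAO charges, at B3LYP-D3(BJ)/def2-SVP. The forming pair appears as C7-H8 with a bond order of 0.42 at the transition state and C8-C7 with a bond order of 0.38. The bond order of C8-H8 at the transition state, 0.53, is larger than that of C7-N4, 0.17. Measured against the two ends of the path, C7-N4 has covered 81% of the way to its product bond order at the transition state, and C8-H8 has covered 42% of the way to its product bond order. The four forming and breaking bonds have made 50% of their change in bond order on average. On the position of the transition state along the path, the blind forecast that the transition state would be central holds: this is a central transition state. Along the path the bonds change in one stage. Within that stage, along the path C7-N4 changes before C7-H8, and along the path C8-H8 lags behind C7-N4. In the motion across the saddle, C7-H8 makes up 35% of the stretching of the four forming and breaking bonds in the imaginary mode, and C7-N4 makes up 27% of the stretching of the four forming and breaking bonds in the imaginary mode.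

How much charge passes between the two molecules? Here partner B has given up 0.16 e of charge at the transition state, and partner A has taken up 0.16 e of charge at the transition state. The frontier orbitals of the separate molecules include the HOMO of partner A at -3.6 eV at B3LYP-D3(BJ)/def2-SVP and the LUMO of partner B at 1.6 eV at B3LYP-D3(BJ)/def2-SVP. The gap from the HOMO of partner A to the LUMO of partner B at B3LYP-D3(BJ)/def2-SVP, 5.2 eV, is smaller than the gap from the HOMO of partner B to the LUMO of partner A at B3LYP-D3(BJ)/def2-SVP, 8.8 eV.

How high is the step itself? For the energies, unless something else is named, an energy here is an electronic energy at ωB97M-V/def2-TZVP on geometries from B3LYP-D3(BJ)/def2-SVP in the gas phase, and a barrier is counted from the separated molecules. The climb can be split into the cost of deforming each molecule and the attraction between the deformed molecules: the 23.2 kcal/mol of electronic energy to distort partner A, the 6.5 kcal/mol of electronic energy to distort partner B and the electronic interaction energy of -11.8 kcal/mol between them add up to the barrier of 17.9 kcal/mol in electronic energy above the separated molecules at B3LYP-D3(BJ)/def2-SVP in the gas phase. The step as a whole comes out with a barrier of 24.8 kcal/mol in electronic energy above the separated molecules at ωB97M-V/def2-TZVP//B3LYP-D3(BJ)/def2-SVP in the gas phase. The blind forecast of 42.0 kcal/mol for the barrier in electronic energy above the separated molecules at ωB97M-V/def2-TZVP//B3LYP-D3(BJ)/def2-SVP in the gas phase came out 17.2 kcal/mol too high.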